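The bonds to be made and broken can be read from the reaction as drawn, `O=C(C(F)(F)F)[C:9]1([N+:4](=[O:8])[O-:5])CC[CH2:7]1>>O=C(C(F)(F)F)[C:9]1=[CH:7]CC1.[N:4](=[O:8])[OH:5]`: H7-C7 and C9-N4 break, and H7-O5 forms. As drawn, from left to right, this step is a five-centre loss of nitrous acid from a nitroalkane. The reactant is built on a four-membered carbon ring. One ring carbon, C9, carries a nitro group and also a carbonyl group that bears a trifluoromethyl group; its ring neighbour C7 carries the hydrogen H7. The leaving fragment takes H7 onto its oxygen O5, and its nitrogen N4 parts from C9. C7-C9 rises to a double bond. The four-membered ring remains in the product, where it holds the new double bond.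

How high does the saddle point of this step stand above the reactant? Does one number serve for that height, or does it depend on the kind of energy quoted? Which terms move it, and in which direction? These questions need the energies of the reactant and of the saddle point. Here the level is ωB97M-V/def2-TZVP//B3LYP-D3(BJ)/def2-SVP in the gas phase, energies are told in electronic energy and a barrier is measured from the reactant at its lowest located minimum, save where something else is named. The calculation finds a barrier that comes to 50.1 kcal/mol above the reactant at its lowest located minimum, in electronic energy at ωB97M-V/def2-TZVP//B3LYP-D3(BJ)/def2-SVP in the gas phase.

Vibrations enter the count one term at a time, and the zero-point term opens the series. This term brings a barrier that comes to 45.0 kcal/mol above the reactant at its lowest located minimum, in electronic energy with zero-point energy at ωB97M-V/def2-TZVP//B3LYP-D3(BJ)/def2-SVP in the gas phase. Thermal contributions come next. Their inclusion brings a barrier that comes to 45.3 kcal/mol above the reactant at its lowest located minimum, in enthalpy at ωB97M-V/def2-TZVP//B3LYP-D3(BJ)/def2-SVP in the gas phase. Entropy enters with the step to free energy, in its plain harmonic form and at the pressure standard state. This form brings a barrier that comes to 44.5 kcal/mol above the reactant at its lowest located minimum, in free energy (harmonic, 1 atm) at ωB97M-V/def2-TZVP//B3LYP-D3(BJ)/def2-SVP in the gas phase. The soft vibrations are the part of that entropy open to a different treatment. The treatment of low modes after Grimme places the entropy of each vibration between that of a harmonic oscillator and that of a free rotor, closer to the rotor the softer the vibration, while zero-point energy and enthalpy stay harmonic. That treatment yields a barrier that comes to 44.6 kcal/mol above the reactant at its lowest located minimum, in free energy (low modes after Grimme, 1 atm) at ωB97M-V/def2-TZVP//B3LYP-D3(BJ)/def2-SVP in the gas phase.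

The remaining choice is the standard state, now taken on the concentration scale. The harmonic treatment then yields a barrier that comes to 44.5 kcal/mol above the reactant at its lowest located minimum, in free energy (harmonic, 1 M) at ωB97M-V/def2-TZVP//B3LYP-D3(BJ)/def2-SVP in the gas phase. The treatment after Grimme then yields a barrier that comes to 44.6 kcal/mol above the reactant at its lowest located minimum, in free energy (low modes after Grimme, 1 M) at ωB97M-V/def2-TZVP//B3LYP-D3(BJ)/def2-SVP in the gas phase. The level used for geometries and frequencies offers a second view, stated directly as a shift. At B3LYP-D3(BJ)/def2-SVP in the gas phase, free energy (low modes after Grimme, 1 atm) in place of electronic energy lowers the barrier, counted from the reactant at its lowest located minimum, by 5.5 kcal/mol.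

Where does the step lead? The step has a 17.3 kcal/mol reaction energy between the minima at the two ends of the path, in electronic energy at B3LYP-D3(BJ)/def2-SVP in the gas phase. The path shows a 14.8 kcal/mol reaction energy between the minima at the two ends of the path, in electronic energy at ωB97M-V/def2-TZVP//B3LYP-D3(BJ)/def2-SVP in the gas phase.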